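In `[CH2:2]=[CH:4][C:8](=[N+:1]=[N-:5])C(OC)OC` the carbon C8 has three neighbours: the diazo nitrogen N1, the vinyl carbon C4 and the carbon of a dimethoxymethyl group, which bears two methoxy groups and one hydrogen. N1 is the central atom of the diazo unit and carries the formal positive charge; N5 is its outer atom and carries the formal negative charge. C4 bears one hydrogen and is doubly bonded to C2, a methylene end. Read along the chain, N5, N1, C8, C4 and C2 are linked in a row, with N5 and C2 at its two ends. The step as drawn is `COC(OC)[C:8]([CH:4]=[CH2:2])=[N+:1]=[N-:5]>>COC(OC)[C:8]1=[CH:4][CH2:2][N:5]=[N:1]1`. The step drawn here, read from left to right, is a 1,5-electrocyclisation of a vinyldiazo compound to a 3H-pyrazole. The ring of `COC(OC)[C:8]1=[CH:4][CH2:2][N:5]=[N:1]1` has five members. Going round it, C8 is bonded to C4, C4 to C2, C2 to N5, N5 to N1 and N1 back to C8, and the dimethoxymethyl group stays on C8. No hydrogen changes its atom: C2 is a methylene carbon on both sides, and C4 carries its one hydrogen on both sides. The drawn ring carries no formal charges. The one bond that forms is C2-N5. In the same step C4-C8 rises to a double bond, and C2-C4 and N1-C8 each drop to a single bond.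

The bond orders are of Wiberg's kind, in the IAO basis. The level is B3LYP-D3(BJ)/def2-SVP in the gas phase and the energies are given in electronic energy, unless something else is named; a barrier is counted from the minimum at the reactant end of the path. The bond to look at is C2-N5, the link between the two ends of the chain. 25% into the stretch of the path in which the bonds change, the electronic energy at B3LYP-D3(BJ)/def2-SVP in the gas phase stands at 21.8 kcal/mol above the minimum at the reactant end of the path; C2-N5 is 2.37 Å long (bond order 0.27). Where does the transition state lie? The transition state lies at 42% of the stretch of the path in which the bonds change. Judged by how far the bond changes have come, the transition state is early. The path runs in one stage. How high is the barrier? The calculation gives a 24.9 kcal/mol barrier in electronic energy above the minimum at the reactant end of the path at B3LYP-D3(BJ)/def2-SVP in the gas phase. Beside it stands a 24.8 kcal/mol barrier in electronic energy above the minimum at the reactant end of the path at ωB97M-V/def2-TZVP//B3LYP-D3(BJ)/def2-SVP in the gas phase. At what point does C2-N5 reach the midpoint of its change? C2-N5 reaches half of its change at 49% of the stretch of the path in which the bonds change. Attention stays on C2-N5 and its two atoms. 96% into the stretch of the path in which the bonds change, the electronic energy at B3LYP-D3(BJ)/def2-SVP in the gas phase stands at 1.8 kcal/mol below the minimum at the reactant end of the path; C2-N5 is 1.61 Å long (bond order 0.95). At 96% of that stretch the path is not yet at its end: the energy there lies 5.3 kcal/mol above the minimum at the product end of the path. For the whole step the calculation finds a reaction energy in electronic energy between the minima at the two ends of the path at B3LYP-D3(BJ)/def2-SVP in the gas phase that comes to -7.1 kcal/mol. On the same geometries the more reliable ωB97M-V/def2-TZVP gives this step a reaction energy of -14.8 kcal/mol.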